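`Fc1cccc([C:8]2=[CH:9][CH2:2][S:5][CH:7]=[CH:3]2)c1`

Let us start with what stands on the board. The reactant has a six-membered ring with one sulfur in it. A fluorophenyl group sits on C8, and C8 lies in the ring between C9 and C3. C2 is the one saturated ring carbon, a methylene between S5 and C9. The other neighbour of S5 is C7, a ring carbon with one hydrogen.

We write the step out as `Fc1cccc([C:8]2=[CH:9][CH2:2][S:5][CH:7]=[CH:3]2)c1>>Fc1cccc(/[C:8]([CH:9]=[CH2:2])=[CH:3]/[CH:7]=[S:5])c1`.

The step drawn here, read from left to right, is a six-electron ring opening of a 2H-thiopyran, in which the bond from sulfur to the saturated ring carbon breaks, to an open-chain thiocarbonyl compound with a cis middle double bond.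

Comparing the two sides of the drawing, S5-C2 breaks, S5-C7 rises to a double bond, C2-C9 rises to a double bond, C8-C3 rises to a double bond, C9-C8 drops to a single bond and C3-C7 drops to a single bond.

What should we expect from these drawings alone? The forecaster reasoned that the new carbon-sulfur π bond would be weak beside the single bond it replaces. The forecaster concluded that the open form should lie above the closed ring. The forecaster expected the fluorophenyl group on C8 to trim that climb, since it would be conjugated with the whole chain in the open form. The forecaster reasoned that the weak carbon-sulfur single bond and the poor thiocarbonyl being formed would shift the saddle point late and raise it, but mistook the effect of the weak breaking bond, which by itself favours an earlier, lower saddle point. The forecaster expected the barrier to stand clear above the reaction energy.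

So two questions remain for us: how high the saddle point stands, and where the open chain ends up. We need a convention for the energies, and here it is: the level is ωB97M-V/def2-TZVP//B3LYP-D3(BJ)/def2-SVP in the gas phase, the energies are given in electronic energy and a barrier is counted from the reactant at its lowest located minimum, unless something else is named.

For the climb to the saddle point, the calculation arrives at a 30.9 kcal/mol barrier at ωB97M-V/def2-TZVP//B3LYP-D3(BJ)/def2-SVP in the gas phase, in electronic energy, above the reactant at its lowest located minimum.

On the height of that saddle point, the blind forecast of 36.0 kcal/mol for the barrier in electronic energy above the reactant at its lowest located minimum at ωB97M-V/def2-TZVP//B3LYP-D3(BJ)/def2-SVP in the gas phase lies 5.1 kcal/mol over the calculated value.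

Now let us put the levels side by side on the board. Here, with the saddle point and the minima on both sides kept as optimised at B3LYP-D3(BJ)/def2-SVP, the barrier in electronic energy above the reactant at its lowest located minimum in the gas phase comes to 22.8 kcal/mol at B3LYP-D3(BJ)/def2-SVP, 22.3 kcal/mol at B3LYP-D3(BJ)/6-31G(d), 29.3 kcal/mol at ωB97X-D/def2-SVP, 30.2 kcal/mol at ωB97X-D/def2-TZVP and 30.9 kcal/mol at ωB97M-V/def2-TZVP.

We take the basis set to begin with: going from B3LYP-D3(BJ)/def2-SVP to B3LYP-D3(BJ)/6-31G(d)//B3LYP-D3(BJ)/def2-SVP, in electronic energy in the gas phase, moves the barrier, counted from the reactant at its lowest located minimum, by 0.5 kcal/mol: the two values count as about the same.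

Then we turn to the functional: going from B3LYP-D3(BJ)/def2-SVP to ωB97X-D/def2-SVP//B3LYP-D3(BJ)/def2-SVP, in electronic energy in the gas phase, raises the barrier, counted from the reactant at its lowest located minimum, by 6.5 kcal/mol.

Finally, going from B3LYP-D3(BJ)/def2-SVP to ωB97X-D/def2-TZVP//B3LYP-D3(BJ)/def2-SVP, in electronic energy in the gas phase, raises the barrier, counted from the reactant at its lowest located minimum, by 7.4 kcal/mol.

That leaves the end of the path.

The step has a 26.8 kcal/mol reaction energy at ωB97M-V/def2-TZVP//B3LYP-D3(BJ)/def2-SVP in the gas phase, in electronic energy, between the minima at the two ends of the path.

We also write down a 21.2 kcal/mol reaction energy at B3LYP-D3(BJ)/def2-SVP in the gas phase, in electronic energy, between the minima at the two ends of the path.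

The open chain comes with a 19.8 kcal/mol reaction energy at ωB97M-V/def2-TZVP//B3LYP-D3(BJ)/def2-SVP in the gas phase, in electronic energy, between the reactant and the product, each at its lowest located minimum.

The blind forecast of 17.0 kcal/mol for the reaction energy in electronic energy between the reactant and the product, each at its lowest located minimum at ωB97M-V/def2-TZVP//B3LYP-D3(BJ)/def2-SVP in the gas phase lies 2.8 kcal/mol under the calculated value.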